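`Fc1ccccc1/[CH:1]=[S+:3]/[O-:5].CS[CH:6]=[CH2:7]`

The ring of five reacting atoms at the saddle point, C1, S3, O5, C6 and C7, belongs to this step: `Fc1ccccc1/[CH:1]=[S+:3]/[O-:5].CS[CH:6]=[CH2:7]>>CS[C@H:6]1[O:5][S:3][C@H:1](c2ccccc2F)[CH2:7]1`. The step drawn here, read from left to right, is a 1,3-dipolar cycloaddition of a sulfine (a thiocarbonyl oxide) to an alkene.

The two molecules on the left are `[O-:5]/[S+:3]=[CH:1]/c1ccccc1F` and `[CH2:7]=[CH:6]SC`. In the sulfine, C1 carries the ortho-fluorophenyl group and a double bond to S3, and S3 carries O5, with a formal positive charge on sulfur and a formal negative charge on oxygen. In the alkene, C6 carries the methylthio group, and C7 is the methylene end of the double bond. The product, `CS[C@@H:6]1[CH2:7][C@@H:1](c2ccccc2F)[S:3][O:5]1`, has neither formal charge. Reading across the arrow, C1-C7 forms and O5-C6 forms. C1-S3 drops to a single bond, and C7-C6 drops to a single bond. The transition state between the two sides is exo, with methylthio as the reference group.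

The saddle point and the minima on both sides were optimised at B3LYP-D3(BJ)/def2-SVP in the gas phase. Every other level named below is a single point on those geometries. This discussion concerns one saddle point and the levels applied to it, and it extends to no other case. Three questions are open. How high is the barrier at the level of the geometry? What does each single point give for the same saddle point? In which direction, and by how much, does each of them differ from the geometry's own level?

Throughout, barriers are counted from the separated molecules; unless something else is named they are given in electronic energy, in the gas phase, at B3LYP-D3(BJ)/def2-SVP. For the optimised saddle point itself, the calculation arrives at a barrier of 2.3 kcal/mol in electronic energy above the separated molecules at B3LYP-D3(BJ)/def2-SVP in the gas phase. The first single point yields a barrier of 11.0 kcal/mol in electronic energy above the separated molecules at B3LYP/def2-SVP//B3LYP-D3(BJ)/def2-SVP in the gas phase. The second brings a barrier of 9.8 kcal/mol in electronic energy above the separated molecules at B3LYP-D3(BJ)/def2-TZVP//B3LYP-D3(BJ)/def2-SVP in the gas phase. The third carries a barrier of 6.0 kcal/mol in electronic energy above the separated molecules at M06-2X/6-311+G(d,p)//B3LYP-D3(BJ)/def2-SVP in the gas phase.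

Now the reaction energies, taken in the same order of levels. The optimised minima give a reaction energy in electronic energy between the separate, relaxed molecules of the two sides at B3LYP-D3(BJ)/def2-SVP in the gas phase that comes to -43.7 kcal/mol. The first single point yields a reaction energy in electronic energy between the separate, relaxed molecules of the two sides at B3LYP/def2-SVP//B3LYP-D3(BJ)/def2-SVP in the gas phase that comes to -35.1 kcal/mol. The second brings a reaction energy in electronic energy between the separate, relaxed molecules of the two sides at B3LYP-D3(BJ)/def2-TZVP//B3LYP-D3(BJ)/def2-SVP in the gas phase that comes to -25.8 kcal/mol. The third carries a reaction energy in electronic energy between the separate, relaxed molecules of the two sides at M06-2X/6-311+G(d,p)//B3LYP-D3(BJ)/def2-SVP in the gas phase that comes to -48.0 kcal/mol.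

What remains is the size and direction of each shift in the barrier, again in the same order. The dispersion term comes as a separate contribution. At B3LYP-D3(BJ)/def2-SVP, in electronic energy, the D3(BJ) dispersion term lowers the barrier, counted from the separated molecules, by 8.7 kcal/mol. Next is the single point that keeps the dispersion term and changes the basis set. In electronic energy in the gas phase, the change from B3LYP-D3(BJ)/def2-SVP to B3LYP-D3(BJ)/def2-TZVP//B3LYP-D3(BJ)/def2-SVP raises the barrier, counted from the separated molecules, by 7.5 kcal/mol. The last single point is the one with a different functional and a different basis set. In electronic energy in the gas phase, the change from B3LYP-D3(BJ)/def2-SVP to M06-2X/6-311+G(d,p)//B3LYP-D3(BJ)/def2-SVP raises the barrier, counted from the separated molecules, by 3.7 kcal/mol. Outside that comparison, ωB97M-V/def2-TZVP, which benchmarks usually find more accurate, gives this step a barrier of 12.7 kcal/mol and a reaction energy of -36.6 kcal/mol on the same geometries.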